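Let us begin with what is on the board. One partner is `[CH2:6]=[C:1]=O`: C1 holds a doubly bonded oxygen and is doubly bonded in turn to C6, a methylene end with nothing else on it. The other is `COC(=O)OC[CH:8]=[O:5]`: C8 is an aldehyde carbon, doubly bonded to O5, and next to it stands a methylene group that leads through an oxygen to a methyl carbonate group. The product, `COC(=O)OC[C@@H:8]1[CH2:6][C:1](=O)[O:5]1`, has a four-membered ring. On the way there, C6-C8 forms and C1-O5 forms, while C6-C1 drops to a single bond and C8-O5 drops to a single bond.

How hard should that be? The forecaster pictured the orthogonal pi system of C1 and C6 sparing the closure the usual geometric penalty of a four-centre process. It reasoned that the strong aldehyde pi bond must still be broken with no catalyst at hand. The forecaster expected the carbonate-bearing group on C8 to withdraw electron density and make C8 somewhat more electrophilic. That should take a little off the barrier. And the energy balance of the whole step? The forecaster argued that trading pi bonds for sigma bonds should pay. It also judged that the new ring and the cumulated system of the starting molecule would hold the gain back, mistaking that system for a low-lying one when a ketene is in fact high in energy.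

Now we turn to the calculation. Unless something else is named, an energy here is an electronic energy at ωB97M-V/def2-TZVP on geometries from B3LYP-D3(BJ)/def2-SVP in the gas phase, and a barrier is counted from the separated molecules. For the climb to the saddle point we get a barrier in electronic energy above the separated molecules at ωB97M-V/def2-TZVP//B3LYP-D3(BJ)/def2-SVP in the gas phase that comes to 25.8 kcal/mol. The blind forecast of 32.0 kcal/mol for the barrier in electronic energy above the separated molecules at ωB97M-V/def2-TZVP//B3LYP-D3(BJ)/def2-SVP in the gas phase came out 6.2 kcal/mol too high. The step as a whole comes with a -32.7 kcal/mol reaction energy in electronic energy between the separate, relaxed molecules of the two sides at ωB97M-V/def2-TZVP//B3LYP-D3(BJ)/def2-SVP in the gas phase. The blind forecast of -24.0 kcal/mol for the reaction energy in electronic energy between the separate, relaxed molecules of the two sides at ωB97M-V/def2-TZVP//B3LYP-D3(BJ)/def2-SVP in the gas phase came out 8.7 kcal/mol too high.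

But where do we put our zero? A second answer to that question brings us a barrier in electronic energy above the complex of the two partners at ωB97M-V/def2-TZVP//B3LYP-D3(BJ)/def2-SVP in the gas phase that comes to 30.1 kcal/mol. The method that made the geometries lets us ask how far apart the two zeros lie. Counted from the complex of the two partners the barrier in electronic energy at B3LYP-D3(BJ)/def2-SVP in the gas phase is 6.4 kcal/mol higher than counted from the separated molecules. Keep basis-set superposition in mind: with a double-zeta basis, partners that sit close use each other's basis functions, so the complex and the saddle point both come out a few kcal/mol too low relative to the separated molecules.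

Next we hold the structures still and change only the method applied to them. With the saddle point and the minima on both sides kept as optimised at B3LYP-D3(BJ)/def2-SVP, the barrier in electronic energy above the separated molecules in the gas phase comes to 21.1 kcal/mol at B3LYP-D3(BJ)/def2-SVP, 20.0 kcal/mol at B3LYP-D3(BJ)/6-31G(d), 27.3 kcal/mol at ωB97X-D/6-311+G(d,p), 24.6 kcal/mol at ωB97X-D/def2-SVP and 25.8 kcal/mol at ωB97M-V/def2-TZVP. Set against the method that made the geometries, each of the others carries a shift of its own. Going from B3LYP-D3(BJ)/def2-SVP to B3LYP-D3(BJ)/6-31G(d)//B3LYP-D3(BJ)/def2-SVP, in electronic energy in the gas phase, lowers the barrier, counted from the separated molecules, by 1.2 kcal/mol. Going from B3LYP-D3(BJ)/def2-SVP to ωB97X-D/def2-SVP//B3LYP-D3(BJ)/def2-SVP, in electronic energy in the gas phase, raises the barrier, counted from the separated molecules, by 3.5 kcal/mol. Going from B3LYP-D3(BJ)/def2-SVP to ωB97X-D/6-311+G(d,p)//B3LYP-D3(BJ)/def2-SVP, in electronic energy in the gas phase, raises the barrier, counted from the separated molecules, by 6.2 kcal/mol.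

Last, we surround the molecules with a continuum. Going from the gas phase to a conductor-like polarizable continuum model of acetonitrile at B3LYP-D3(BJ)/def2-SVP, in electronic energy, raises the barrier, counted from the separated molecules, by 1.7 kcal/mol, and going from the gas phase to the SMD (solvation model based on density) continuum model of acetonitrile at B3LYP-D3(BJ)/def2-SVP, in electronic energy, raises the barrier, counted from the separated molecules, by 1.2 kcal/mol. A second pair of shifts goes up beside these. Going from the gas phase to a conductor-like polarizable continuum model of toluene at B3LYP-D3(BJ)/def2-SVP, in electronic energy, moves the barrier, counted from the separated molecules, by 1.0 kcal/mol, which counts as about the same, and going from the gas phase to the SMD (solvation model based on density) continuum model of toluene at B3LYP-D3(BJ)/def2-SVP, in electronic energy, moves the barrier, counted from the separated molecules, by 0.7 kcal/mol, which counts as about the same.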